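Can you take me through this step, atom by atom, and tell me what the numbers say about it?

Start with the groups on the reacting atoms, and read them off the drawing: `FC(F)[C:2]#[N+:7][S-:5].COC[CH:9]=[C:6](C)C>>COC[C@H:9]1[C:2](C(F)F)=[N:7][S:5][C:6]1(C)C`. The step drawn here, read from left to right, is a 1,3-dipolar cycloaddition of a nitrile sulfide to an alkene.

The nitrile sulfide, `FC(F)[C:2]#[N+:7][S-:5]`, is a chain of C2, N7 and S5. C2 carries a difluoromethyl group and is triply bonded to N7. N7 bears a formal positive charge, and S5, at the end of the chain, bears a formal negative charge. The alkene, `COC[CH:9]=[C:6](C)C`, has its double bond between C9 and C6. C9 carries one hydrogen and a methoxymethyl group, and C6 carries two methyl groups.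

The product, `COC[C@H:9]1[C:2](C(F)F)=[N:7][S:5][C:6]1(C)C`, is one neutral molecule built on a five-membered ring of three carbons, one nitrogen and one sulfur. Two bonds are new on this side. C2-C9 forms between the nitrile carbon and the alkene carbon with the methoxymethyl group. S5-C6 forms between the sulfur and the alkene carbon with the two methyl groups. C9-C6 drops to a single bond. C2-N7 drops to a double bond from the triple bond of the nitrile sulfide. The product is drawn with a defined configuration at C9.

A reaction energy is the difference between the separate, relaxed molecules of the two sides; one set of geometries, optimised at B3LYP-D3(BJ)/def2-SVP, serves both levels; the comparison is of electronic energies in the gas phase. The reaction energy of this step is -57.0 kcal/mol at M06-2X/def2-TZVP, -62.5 kcal/mol at ωB97M-V/def2-TZVP: a shift of -5.5 kcal/mol. In this class, with 792 steps counted, the median shift is -6.0 kcal/mol, with eight of ten between -6.6 kcal/mol and -5.3 kcal/mol; this step, one of those counted, lies inside that span. For a further step in this class, its reaction energy at M06-2X/def2-TZVP less 6.0 kcal/mol stands for the one at ωB97M-V/def2-TZVP, with a margin of 0.7 kcal/mol (how far that span reaches from its median); what the margin covers is the shift's spread among the counted steps, not the error of either level. For this step the rule yields -57.0 kcal/mol less 6.0 kcal/mol, that is -63.0 kcal/mol, against -62.5 kcal/mol at ωB97M-V/def2-TZVP, a gap of 0.5 kcal/mol, inside the margin.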